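How does this ring ketone come apart into carbon monoxide and a diene, and how high is the barrier?

Let us read the drawing of the reaction, `Fc1cc(F)cc([C:3]2=[C:5](C(F)(F)F)[CH2:1][C:4](=[O:2])[CH2:8]2)c1>>[O+:2]#[C-:4].Fc1cc(F)cc([C:3](=[CH2:8])[C:5](C(F)(F)F)=[CH2:1])c1`, and take the groups around the reacting atoms in turn. The reactant is a five-membered ring of carbon atoms: C3, C5, C1, C4 and C8, closing back from C8 to C3. C4 is the carbonyl carbon, with O2 on it as the ketone oxygen. Its two ring neighbours are C1 and C8, both plain methylene groups that carry nothing beyond their two hydrogens. The ring's one carbon-carbon double bond joins the two remaining ring atoms, C3 and C5. C3 carries a phenyl ring with two fluorine atoms, and C5 carries the trifluoromethyl group. So both substituents stand on the doubly bonded carbons, and neither stands on C4 or on the methylene carbons next to it.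

Now go through the two sides of the reaction atom by atom. On the product side, C4 and O2 stand apart as carbon monoxide, and C4 has no carbon neighbour any more: C8-C4 breaks and C1-C4 breaks. Those are the only two bonds that break, and no pair of atoms that were apart becomes bonded. What remains is a chain of four carbons, C8, C3, C5 and C1. Its ends are the former ring methylene carbons, each with its two hydrogens, now the methylene ends of the diene. C8-C3 rises to a double bond and C5-C1 rises to a double bond, while C3-C5 drops to a single bond. The phenyl ring stays on C3 and the trifluoromethyl group stays on C5, so the two substituents end on the inner carbons of the diene. O2 keeps C4 as its only partner, and C4-O2 ends as the triple bond drawn for carbon monoxide. All of these changes belong to one step, running over one saddle point. The question left is the height of that pass.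

No structure was relaxed in a solvent: each number there rests on single points at the gas-phase geometries and is set against the gas phase; energies are electronic, at B3LYP-D3(BJ)/def2-SVP, the barrier counted from the minimum at the reactant end of the path; 0.5 kcal/mol or less counts as about the same. For this opening of the ring to the diene and carbon monoxide, the calculation finds a barrier of 54.9 kcal/mol in the gas phase. Acetonitrile raises the barrier by 2.2 kcal/mol in the conductor-like model and raises it by 4.4 kcal/mol in SMD. Toluene raises the barrier by 1.2 kcal/mol in the conductor-like model and raises it by 3.5 kcal/mol in SMD. Acetonitrile leaves the barrier 1.0 kcal/mol above where toluene leaves it, both in the conductor-like model. The charges are IAO charges. The labelled atoms are the ring carbons C1, C3, C4, C5 and C8 and the carbonyl oxygen O2: C8-C4 and C1-C4 break, C8-C3 rises to a double bond, C5-C1 rises to a double bond, C3-C5 drops to a single bond, and C4-O2 ends as the triple bond of carbon monoxide. At the transition state the labelled atoms bear 0.42 e less charge, signs aside, than at the reactant end of the path. Take 100 steps computed alike whose labelled atoms bear over 0.10 e less charge, signs aside, at the transition state: acetonitrile in the conductor-like model lowers the barrier in 31 of them, leaves it about the same in 38 and raises it in 31; this step is among the 31 with the higher barrier; in SMD acetonitrile raises this step's barrier.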